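Which bonds change in the step `C=[CH:6][N:4](C)/[N:9]=[CH:8]\C>>C=[CH:6]/[N+:9](=[CH:8]/C)[N-:4]C`, and how high is the barrier of that step?

The bond to be made is C6-N9, and the bond to be broken is N4-C6. Its class: steps of two public data sets, computed anew, in which bonds between the same elements form, break and change their order in the same pattern.

The reactant is an open-chain, neutral hydrazone with no formal charges. N4 carries three single bonds: one to a methyl group, one to N9 and one to C6, the inner carbon of a vinyl group. N9 has two neighbours, N4 and C8, and is joined to C8 by a double bond. C8 bears one hydrogen and a methyl group. The molecule therefore holds two double bonds as drawn, one between two carbons in the vinyl group and one between C8 and N9.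

The vinyl group is the part that changes its place. It leaves N4 through C6 and is attached to N9 through that same carbon, so the step is a shift between two neighbouring nitrogens. The methylene end stays bonded to C6, and the vinyl double bond is drawn on both sides of the arrow. The two nitrogens stay joined by their single bond. Each methyl group stays on its own atom, and no hydrogen changes its place. Both sides hold the same atoms, so the step is an isomerisation, and neither side contains a ring.

New in the product is the C6-N9 bond. N9 now bears the vinyl group and a formal positive charge, while N4, left with its methyl group and N9, bears a formal negative charge, which makes the product an azomethine imine.

On geometries from B3LYP-D3(BJ)/def2-SVP throughout: electronic energies in the gas phase, with barriers from the minimum at the reactant end of the path. At M06-2X/def2-TZVP this step's barrier is 73.5 kcal/mol, at ωB97M-V/def2-TZVP 74.1 kcal/mol: a move by +0.6 kcal/mol. That move has a median of -0.1 kcal/mol in its class (59 steps computed alike) and runs from -1.8 kcal/mol to +0.6 kcal/mol in eight of ten: this step lies at the upper edge of that span. A small median move, -0.1 kcal/mol: what counts on a next step of this class computed alike is the allowance, 1.7 kcal/mol around the barrier at M06-2X/def2-TZVP with the median added: it held in eight of ten or more of these steps. For this step too the sum came within the allowance: 73.4 kcal/mol, 0.7 kcal/mol from its barrier at ωB97M-V/def2-TZVP; without the median added the miss is 0.6 kcal/mol; this step is itself among the 59 steps counted.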